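In `[CH2:9]=[O+:7][O-:8].CC(=O)N[C:3](C)=[CH2:6]>>CC(=O)N[C@@:3]1(C)[CH2:9][O:7][O:8][CH2:6]1` two bonds have to be made, C9-C3 and O8-C6. On the left, C9 is doubly bonded to O7, which carries the positive charge and is joined to O8, which carries the negative one. C9-O7 drops to a single bond. In the other partner, C3 bears a methyl group and the nitrogen of the amide group, and it is doubly bonded to C6. C3-C6 drops to a single bond. O7 and O8 stay bonded to each other, so the product has a five-membered ring running C3, C9, O7, O8, C6. The step drawn here, read from left to right, is a 1,3-dipolar cycloaddition of a carbonyl oxide to an alkene.

The transition state between these two ends is endo, with the methyl group as the reference group. It was optimised at B3LYP-D3(BJ)/def2-SVP, and so were the minima on both sides. Every other level here is a single point on those geometries. Two things have to be known. How high is the barrier at the level of the geometry, and what does each other level give for this same saddle point? One convention has to stand first: energies are given in electronic energy at B3LYP-D3(BJ)/def2-SVP in the gas phase, unless something else is named, and a barrier is counted from the complex of the two partners.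

How high, then? The calculation finds a barrier in electronic energy above the complex of the two partners at B3LYP-D3(BJ)/def2-SVP in the gas phase that comes to 3.3 kcal/mol. And what separates the two ends of the path? The step has a -54.5 kcal/mol reaction energy in electronic energy between the minima at the two ends of the path at B3LYP-D3(BJ)/def2-SVP in the gas phase.

Now only the basis set is exchanged, at B3LYP-D3(BJ)/6-31G(d). What does a single point there show for the saddle point? It shows a barrier in electronic energy above the complex of the two partners at B3LYP-D3(BJ)/6-31G(d)//B3LYP-D3(BJ)/def2-SVP in the gas phase that comes to 3.0 kcal/mol. The two ends need the same check, and here the step has a -56.0 kcal/mol reaction energy in electronic energy between the minima at the two ends of the path at B3LYP-D3(BJ)/6-31G(d)//B3LYP-D3(BJ)/def2-SVP in the gas phase. What is the shift against the geometry's own level? Going from B3LYP-D3(BJ)/def2-SVP to B3LYP-D3(BJ)/6-31G(d)//B3LYP-D3(BJ)/def2-SVP, in electronic energy in the gas phase, moves the barrier, counted from the complex of the two partners, by 0.3 kcal/mol, which counts as about the same.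

The next question concerns another functional on that basis set, M06-2X/6-31G(d). This single point gives a barrier in electronic energy above the complex of the two partners at M06-2X/6-31G(d)//B3LYP-D3(BJ)/def2-SVP in the gas phase that comes to 4.5 kcal/mol. For the two ends it gives a -65.3 kcal/mol reaction energy in electronic energy between the minima at the two ends of the path at M06-2X/6-31G(d)//B3LYP-D3(BJ)/def2-SVP in the gas phase. And the shift? Going from B3LYP-D3(BJ)/def2-SVP to M06-2X/6-31G(d)//B3LYP-D3(BJ)/def2-SVP, in electronic energy in the gas phase, raises the barrier, counted from the complex of the two partners, by 1.2 kcal/mol.

There remains ωB97M-V/def2-TZVP, where functional and basis set are both exchanged. What stands at the saddle point now? The calculation has a barrier in electronic energy above the complex of the two partners at ωB97M-V/def2-TZVP//B3LYP-D3(BJ)/def2-SVP in the gas phase that comes to 5.7 kcal/mol. Between the two ends lies a -60.8 kcal/mol reaction energy in electronic energy between the minima at the two ends of the path at ωB97M-V/def2-TZVP//B3LYP-D3(BJ)/def2-SVP in the gas phase. One figure is still missing, the shift against the geometry's own level: going from B3LYP-D3(BJ)/def2-SVP to ωB97M-V/def2-TZVP//B3LYP-D3(BJ)/def2-SVP, in electronic energy in the gas phase, raises the barrier, counted from the complex of the two partners, by 2.4 kcal/mol.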